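How high is the barrier of the step `c1ccc(Oc2cc[c:3]([N+:9]#[C-:8])cc2)cc1>>c1ccc(Oc2cc[c:3]([C:8]#[N:9])cc2)cc1`, and how does the quoted number depend on the kind of energy and the level of theory?

On the left, C3 is a carbon of a benzene ring and carries the isocyano group through N9, while C8 is the terminal atom of that group. N9 bears a formal positive charge and C8 a formal negative charge. The ring bears a phenoxy group para to C3. On the right, C3 carries C8 and N9 is the terminal atom. The bond C3-N9 breaks and the new bond C3-C8 forms, while the link between C8 and N9 stays in place.

The step drawn here, read from left to right, is a rearrangement of an isocyanide to a nitrile.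

The forecaster reasoned that C3 would have to detach partly from N9 before gaining much bonding to C8. It expected the bridging structure to lose a good part of the strength of the original bond. The forecaster thought that the carbon-carbon bond to the ring plus the strong carbon-nitrogen triple bond would be considerably more stable than the isocyanide arrangement with its formal charges. It expected the step to run downhill.

Energies are given in electronic energy at ωB97M-V/def2-TZVP//B3LYP-D3(BJ)/def2-SVP in the gas phase, unless something else is named, and a barrier is counted from the reactant at its lowest located minimum.

For this step the calculation gives a 36.9 kcal/mol barrier in electronic energy above the reactant at its lowest located minimum at ωB97M-V/def2-TZVP//B3LYP-D3(BJ)/def2-SVP in the gas phase. The blind forecast of 37.0 kcal/mol for the barrier in electronic energy above the reactant at its lowest located minimum at ωB97M-V/def2-TZVP//B3LYP-D3(BJ)/def2-SVP in the gas phase lies 0.1 kcal/mol over the calculated value and counts as a hit.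

The first correction to that bare number brings a 35.2 kcal/mol barrier in electronic energy with zero-point energy above the reactant at its lowest located minimum at ωB97M-V/def2-TZVP//B3LYP-D3(BJ)/def2-SVP in the gas phase.

The enthalpy of activation is the enthalpy of the saddle point minus that of the reactant, with zero-point and thermal energy included in both.

On that scale the calculation reports a 35.1 kcal/mol barrier in enthalpy above the reactant at its lowest located minimum at ωB97M-V/def2-TZVP//B3LYP-D3(BJ)/def2-SVP in the gas phase. Next stands a 35.4 kcal/mol barrier in free energy (harmonic, 1 atm) above the reactant at its lowest located minimum at ωB97M-V/def2-TZVP//B3LYP-D3(BJ)/def2-SVP in the gas phase. The following rung of the ladder is a 35.4 kcal/mol barrier in free energy (low modes after Grimme, 1 atm) above the reactant at its lowest located minimum at ωB97M-V/def2-TZVP//B3LYP-D3(BJ)/def2-SVP in the gas phase. The remaining two settings give a 35.4 kcal/mol barrier in free energy (harmonic, 1 M) above the reactant at its lowest located minimum at ωB97M-V/def2-TZVP//B3LYP-D3(BJ)/def2-SVP in the gas phase and a 35.4 kcal/mol barrier in free energy (low modes after Grimme, 1 M) above the reactant at its lowest located minimum at ωB97M-V/def2-TZVP//B3LYP-D3(BJ)/def2-SVP in the gas phase.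

Now the level of theory, with the geometries kept and only the method changed. The barrier in electronic energy above the reactant at its lowest located minimum in the gas phase, always with the saddle point and the minima on both sides as optimised at B3LYP-D3(BJ)/def2-SVP, comes to 41.6 kcal/mol at B3LYP-D3(BJ)/def2-SVP, 38.5 kcal/mol at B3LYP-D3(BJ)/6-31G(d), 37.3 kcal/mol at M06-2X/6-311+G(d,p) and 36.9 kcal/mol at ωB97M-V/def2-TZVP. Set against B3LYP-D3(BJ)/def2-SVP, B3LYP-D3(BJ)/6-31G(d)//B3LYP-D3(BJ)/def2-SVP lowers the barrier, counted from the reactant at its lowest located minimum, by 3.1 kcal/mol, both in electronic energy in the gas phase. Likewise, set against B3LYP-D3(BJ)/def2-SVP, M06-2X/6-311+G(d,p)//B3LYP-D3(BJ)/def2-SVP lowers the barrier, counted from the reactant at its lowest located minimum, by 4.3 kcal/mol, both in electronic energy in the gas phase.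

The last question is where the step leads, and its end point is `N#Cc1ccc(Oc2ccccc2)cc1`. The calculation finds a -19.9 kcal/mol reaction energy in electronic energy between the minima at the two ends of the path at B3LYP-D3(BJ)/def2-SVP in the gas phase. Alongside it stand a -20.6 kcal/mol reaction energy in electronic energy between the minima at the two ends of the path at ωB97M-V/def2-TZVP//B3LYP-D3(BJ)/def2-SVP in the gas phase and a -20.6 kcal/mol reaction energy in electronic energy between the separate, relaxed molecules of the two sides at ωB97M-V/def2-TZVP//B3LYP-D3(BJ)/def2-SVP in the gas phase. The blind forecast of -21.0 kcal/mol for the reaction energy in electronic energy between the separate, relaxed molecules of the two sides at ωB97M-V/def2-TZVP//B3LYP-D3(BJ)/def2-SVP in the gas phase lies 0.4 kcal/mol under the calculated value and counts as a hit.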